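The reactant side is a five-membered imidazole ring carrying two amino groups, one on a ring carbon and one on the neighbouring ring nitrogen; the product side holds a three-membered azirine ring attached to an open amidrazone chain. The labelled reaction is `N[c:7]1[cH:4][n:2][cH:5][n:3]1N>>N/[C:7]([CH:4]1[N:2]=[CH:5]1)=[N:3]\N`. As drawn, C5-C4 forms and N3-C5 breaks.

Reactant end of the path, transition state, product end: in that order, the Wiberg orders (IAO basis, at B3LYP-D3(BJ)/def2-SVP) of the bonds that change: C5-C4 0.03, 0.46, 0.99; N3-C5 1.22, 0.44, 0.02; C7-C4 1.52, 1.34, 1.01; C4-N2 1.29, 0.86, 0.89; N3-C7 1.14, 1.32, 1.70; C5-N2 1.58, 1.93, 1.95.

N3-C5 joins the amino-bearing ring nitrogen to the carbon that lies between the two ring nitrogens, and C5-C4 spans the ring from that carbon to the other hydrogen-bearing carbon; in the calculation, at the transition state N3-C5, which breaks, has gone through 65% of its change in bond order, the most among the bonds that form or break, and C5-C4, which forms, through 45%, the least. C5-C4 makes up 90% of the stretching of the two forming and breaking bonds in the transition state's imaginary mode (711i cm-1): the largest share.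

The IAO charges on the labelled atoms, at B3LYP-D3(BJ)/def2-SVP, in e, again at the reactant end of the path, the transition state and the product end: C4 -0.13, -0.18, -0.07; C7 0.10, 0.19, 0.21; N3 -0.01, -0.24, -0.27; C5 0.03, 0.14, 0.04; N2 -0.32, -0.29, -0.24.

C5 is the hydrogen-bearing carbon flanked by both ring nitrogens in the imidazole, and in the azirine it is the carbon doubly bonded to N2; at the transition state C5 is more positive than at the reactant end of the path, by 0.11 e, and than at the product end, by 0.10 e. N3 is the ring nitrogen that carries the amino group, and on the product side it is the imine nitrogen of the chain, still bonded to that amino group; the largest shift toward negative charge among the labelled atoms on the way to the transition state is N3's: 0.23 e. Added up over the changing bonds that end at one atom, the Wiberg orders at the reactant end of the path, at the transition state and at the product end come to: C5 (C5-C4, N3-C5 and C5-N2): 2.83, 2.83, 2.96, at the transition state neither lowest nor highest by as much as 0.10; N3 (N3-C5 and N3-C7): 2.36, 1.76, 1.72, at the transition state neither lowest nor highest by as much as 0.10. Where a labelled carbon or hydrogen atom with two or more changing bonds is more positive at the transition state than at either end of the path, the sum of these bonds' orders is lowest at the transition state, by 0.10 or more against both ends, in 84 of every 100 such atoms in the steps computed for this set as this one was, neither lowest nor highest by that much in 15, and highest in 1; C5 belongs to the 15 in which it is neither.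

For the contraction of the imidazole ring to the azirine, the calculation gives a barrier of 95.4 kcal/mol in electronic energy above the minimum at the reactant end of the path at ωB97M-V/def2-TZVP//B3LYP-D3(BJ)/def2-SVP in the gas phase.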